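`C[C:3](=O)[C:8](C)(CO)[CH3:1]`

The ring of four reacting atoms at the saddle point, C1, H1, C3 and C8, belongs to this reaction: `C[C:3](=O)[C:8](C)(CO)[CH3:1]>>C[CH:3]=O.C[C:8](CO)=[CH2:1]`. In this step, as in every member of its class, a carbon-hydrogen bond forms, a carbon-carbon bond breaks, a carbon-hydrogen bond breaks and a carbon-carbon single bond becomes a double bond; the members are steps that start from one molecule, all from two public data sets and recomputed here. The class takes in which changing bonds share an atom and leaves out all else in a structure; in size the members go up to 10 non-hydrogen atoms.

The starting molecule is an open-chain ketone that carries one hydroxyl group, and every atom in it is drawn without a formal charge. Its carbonyl carbon, C3, bears a methyl group and the doubly bonded oxygen, and it is joined to C8. C8 is a quaternary carbon: besides C3 it holds a methyl group, a hydroxymethyl group and another methyl group, whose carbon is C1. H1 is one of the three hydrogens on C1. Neither C3 nor C8 carries a hydrogen in the ketone. Of the four ring atoms, three are carbon and one is hydrogen.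

In this step the C1-H1 bond breaks and the C8-C3 bond breaks. The C3-H1 bond forms, and C8-C1 rises to a double bond. One molecule gives two. The first product is acetaldehyde, in which C3 now bears the former H1 as an aldehyde carbon. The second product is methallyl alcohol, an alkene whose new double bond joins C8 to C1: C1 is now a methylene end, and C8 bears the methyl and hydroxymethyl groups.

Both barriers count from the minimum at the reactant end of the path, at B3LYP-D3(BJ)/def2-SVP, with geometries and harmonic frequencies of that level, as an ideal gas at 298.15 K and 1 atm; in this class one molecule passes through the saddle point. To the electronic barrier are added the changes in zero-point energy and thermal enthalpy and the entropy term, which is minus the temperature times the change in entropy. -3.0 kcal/mol: that is the correction of this step, whose barrier is 83.0 kcal/mol in electronic energy and 80.0 kcal/mol in free energy. 270 steps counted for the class: a median correction of -3.1 kcal/mol, four in five between -6.1 kcal/mol and -2.0 kcal/mol; this step's correction lies inside that range. The rule to carry over: electronic barrier less 3.1 kcal/mol gives the barrier in free energy, within 3.0 kcal/mol for at least four in five counted steps. Tried on this step: 83.0 kcal/mol with 3.1 kcal/mol taken off comes to 79.9 kcal/mol; the calculation gives 80.0 kcal/mol: 0.1 kcal/mol off, inside the margin.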